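The forecaster saw the two drawn molecules, the product, the bonds that change, the exo shape of the approach, and the method that would be applied. It saw no energy, no length and no bond order.

What do the structures show? Partner A is `C/[CH:5]=[CH:7]/[CH:3]=[CH:2]/Cl`, which bears C2, C3, C5 and C7, and partner B is `[CH2:9]=[CH:4]C(=O)NC`, which bears C4 and C9. In partner A a chlorine sits on C2 and a methyl group on C5, and between them run two double bonds joined through C7-C3. In partner B the amide group sits on C4, and C9 is a bare methylene end. The product is a six-membered ring: C5-C9 forms, C2-C4 forms, C7-C3 rises to a double bond, and each of the three original double bonds drops to a single bond.

Which of the new bonds should be the longer one at the saddle point? The forecaster reasoned that the amide group pulls electron density out of the alkene of the amide-bearing molecule. It thought that the chloro-substituted molecule would then act as the electron-rich side, with its strongest interaction at the unsubstituted methylene carbon. The forecaster argued that C2-C4 joins two substituted carbons and involves the carbon with the smaller orbital coefficient, so it expected this bond to be the longer one. C5-C9 should accordingly be the tighter contact.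

How high should the climb be, and where on the path should its top lie? The forecaster expected the dispersion correction to bring the electronic barrier down somewhat. It also expected the two end groups of the four-carbon unit to add some cost. Since the forming bonds would still be long and the double bonds only partly reorganised, the forecaster concluded that the transition state would be early.

Now the calculation, beginning with the geometry. In the optimised saddle point the reacting atoms form a ring of six, with C5-C9 at 2.11 Å at the transition state. The forecast of 2.15 Å for C5-C9 is 0.04 Å longer than the calculated value and counts as a hit.

The other new contact joins the chlorine-bearing carbon to the amide-bearing one, and the same structure has C2-C4 at 2.38 Å. For this second distance, the forecast of 2.45 Å for C2-C4 is 0.07 Å longer than the calculated value and counts as a hit.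

How far have the bonds come at that point? A word on the bookkeeping: the charges are IAO charges and the bond orders are of Wiberg's kind, in the IAO basis, at B3LYP-D3(BJ)/def2-SVP. By that measure C5-C9 has made 43% of its change in bond order at the transition state, and C2-C4 has made 29% of its change in bond order. On average the two forming bonds stand at 36% of their change in bond order. As to the place of the saddle point on the path, the blind forecast that the transition state would be early holds: the saddle point is early.

What remains is the height. For the energies, the level is B3LYP-D3(BJ)/def2-TZVP//B3LYP-D3(BJ)/def2-SVP in the gas phase and the energies are given in electronic energy, unless something else is named; a barrier is counted from the separated molecules. The climb comes out as a barrier of 13.2 kcal/mol in electronic energy above the separated molecules at B3LYP-D3(BJ)/def2-TZVP//B3LYP-D3(BJ)/def2-SVP in the gas phase. The blind forecast of 17.5 kcal/mol for the barrier in electronic energy above the separated molecules at B3LYP-D3(BJ)/def2-TZVP//B3LYP-D3(BJ)/def2-SVP in the gas phase lies 4.3 kcal/mol over the calculated value.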